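Two bonds have to break in `O=C(c1cc[c:7]2c(c1)[c:8]([C:9](=[O:3])[O-:6])[n:4][o:10]2)C(F)(F)F>>[O:3]=[C:9]=[O:6].O=C(c1cc[c:7]([O-:10])c([C:8]#[N:4])c1)C(F)(F)F`: C9-C8 and N4-O10. The step drawn here, read from left to right, is a Kemp decarboxylation, in which a 1,2-benzisoxazole-3-carboxylate loses carbon dioxide as the N-O bond breaks, drawn as one step. Let us read the drawing slowly, atom by atom, before we ask anything of it. The starting anion is a benzene ring fused to a five-membered ring. In that five-membered ring, C8 is bonded to N4, N4 to O10, and O10 to C7. The carboxylate carbon C9 hangs on C8 and carries O3 and O6, while a trifluoroacetyl group stands on the benzene ring, para to C7. Now the right-hand side. C9 leaves with O3 and O6 as carbon dioxide, O6-C9 becomes a double bond, and C8-N4 ends as the triple bond of the cyano group. O10 stays on C7, now bearing the formal negative charge, which starts on O6.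

One convention for the whiteboard: charges are IAO charges and bond orders are Wiberg bond orders in the IAO basis, at B3LYP-D3(BJ)/ma-def2-SVP (with p functions on hydrogen).

That leaves us several questions. Do the two bonds go in a single stage, or is there a stop between them? Which of them has come further at the saddle point, and where does that point lie between reactant and product? How much charge has reached O10 by then?

We begin with C9-C8 measuring 1.53 Å at the reactant end of the path and N4-O10 measuring 1.41 Å. The transition state, with a single imaginary frequency of 388i cm-1, has C9-C8 at 1.76 Å and N4-O10 at 2.06 Å at the transition state. Next we take the two bonds in terms of progress: C9-C8 has made 40% of its change in bond order, and N4-O10 has made 63% of its change in bond order. Along the path C9-C8 lags behind N4-O10. What does the motion across the saddle look like? Here, of the stretching of the two breaking bonds in the imaginary mode, N4-O10 makes up 61%. Along the path the bonds change in one stage, and the saddle point is central.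

What of the bonds at the new cyano group and the phenol carbon? At the saddle point we find C8-N4 with a bond order of 2.11 at the transition state and O10-C7 with a bond order of 1.40. Around the departing carbon we see O6-C9 with a bond order of 1.64 and O3-C9 with a bond order of 1.64. Over on the ring oxygen, the calculation has -0.19 e on O10 at the reactant end of the path, against -0.45 e on O10 at the transition state.

How high is the climb, then, and where does it end? The setting, unless another is named: free energy (harmonic, 1 M), ωB97M-V/def2-TZVP//B3LYP-D3(BJ)/ma-def2-SVP (with p functions on hydrogen), a conductor-like polarizable continuum model of acetonitrile, with a barrier measured from the reactant at its lowest located minimum; the geometries were optimised in that medium too. In the calculation, crossing the saddle point takes a barrier that comes to 21.4 kcal/mol above the reactant at its lowest located minimum, in free energy (harmonic, 1 M) at ωB97M-V/def2-TZVP//B3LYP-D3(BJ)/ma-def2-SVP (with p functions on hydrogen) in a conductor-like polarizable continuum model of acetonitrile. On the product side we arrive at a -41.4 kcal/mol reaction energy between the separate, relaxed molecules of the two sides, in free energy (harmonic, 1 M) at ωB97M-V/def2-TZVP//B3LYP-D3(BJ)/ma-def2-SVP (with p functions on hydrogen) in a conductor-like polarizable continuum model of acetonitrile.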